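`O=[N+]([O-])c1ccc(/[N:1]=[CH:7]/[CH:5]=[CH:4]\[CH3:8])cc1`

H8-N1 has to be made and H8-C8 has to be broken in `O=[N+]([O-])c1ccc(/[N:1]=[CH:7]/[CH:5]=[CH:4]\[CH3:8])cc1>>O=[N+]([O-])c1ccc([NH:1]/[CH:7]=[CH:5]\[CH:4]=[CH2:8])cc1`.

As drawn, from left to right, this step is a [1,5] sigmatropic shift of hydrogen from a methyl group, cis to the imine carbon and facing the lone pair of nitrogen, to the nitrogen of a 1-azadiene, giving a dienamine.

What stands on the left? The molecule is an imine, with N1 double-bonded to C7, and N1 also bears a benzene ring that carries a nitro group para to N1. From C7 a chain runs through C5 and C4 to the methyl carbon C8, and C5 and C4 share the second double bond of the azadiene. Across the imine double bond, the ring on N1 stands trans to C5.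

What stands on the right? The molecule is an isomer of the left one, a secondary amine with the former H8 on N1, and its chain is a diene from C7 to C8.

Which further bonds change as drawn? C7-N1 drops to a single bond. C5-C7 rises to a double bond. C4-C5 drops to a single bond. C8-C4 rises to a double bond.

What sits at the reacting atoms? C8 bears three hydrogens on the left, H8 among them, and two on the right, where it is a methylene end. N1 bears no hydrogen on the left and the former H8 alone on the right. Across the new C5-C7 double bond, N1 and C4 stand cis.

Geometries, harmonic frequencies and energies are all computed at B3LYP-D3(BJ)/def2-SVP in the gas phase; in this class one molecule becomes another; a reaction energy here is the product side's energy less the reactant side's, taken between the reactant and the product, each at its lowest located minimum; 298.15 K, every species an ideal gas at 1 atm; the entropy term means minus the temperature times the entropy of the product side less that of the reactant side, so lost entropy shows as a plus.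

The correction of this step is +0.3 kcal/mol: its reaction energy is -2.1 kcal/mol in electronic energy and -1.8 kcal/mol in free energy.

The correction splits into +0.6 kcal/mol from zero-point energy and thermal enthalpy and -0.3 kcal/mol from the entropy term.

For the 17,607 computed steps of whatever class in which one molecule becomes another, the largest with 26 non-hydrogen atoms, the corrections centre on a median of +0.1 kcal/mol, with four in five between -1.6 kcal/mol and +3.1 kcal/mol; a step of an unknown class can go by the rule by the count of molecules: its electronic reaction energy alone, with a margin of 3.0 kcal/mol.

In this class by itself 193 steps are counted: a median correction of +1.1 kcal/mol, with four in five from +0.3 kcal/mol to +1.9 kcal/mol; the step told here stands at the lower end of that range.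

On a further step of the class the estimate of the reaction energy in free energy is its electronic reaction energy plus 1.1 kcal/mol, with a margin of 0.8 kcal/mol, and at least four in five of the counted corrections lie that near the median; what the margin covers is the correction's spread, not the error of a reaction energy; this class's margin exceeds half of its median correction (0.8 kcal/mol against 1.1 kcal/mol): four in five counted steps are corrected the same way, by anything from +0.3 kcal/mol to +1.9 kcal/mol, so the class's rule gives the sign rather than the amount.

Here the rule by the count of molecules leaves -2.1 kcal/mol as it stands, and the calculation gives -1.8 kcal/mol: a gap of 0.3 kcal/mol, inside that rule's margin of 3.0 kcal/mol.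

With the class known, -2.1 kcal/mol plus 1.1 kcal/mol comes to -1.0 kcal/mol, which leaves 0.8 kcal/mol to the computed -1.8 kcal/mol, inside the class's margin of 0.8 kcal/mol; of the two the rule by the count of molecules lands nearer.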